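At the reactant end of the path, before any bond has started to change, there is one molecule, and the step drawn from it is `C[C:8]1(C)[C:9](=O)[CH:3]=[C:2]1c1ccco1>>C[C:8](C)=[C:2](c1ccco1)[CH:3]=[C:9]=O`.

The step drawn here, read from left to right, is an electrocyclic ring opening of a cyclobutenone to a vinylketene.

What is the molecule at this end? Its main ring holds four carbon atoms. Read in order from the labels, that ring runs C8, C9, C3, C2 and closes back on C8. C9 is the carbonyl carbon, with a double bond to an oxygen atom that stands outside the ring. The drawn carbon-carbon double bond of the ring is C3-C2. The remaining three ring bonds, C9-C8, C9-C3 and C2-C8, are drawn single.

What does each reacting atom carry? C8 bears two methyl groups and has no hydrogen. C9 bears the carbonyl oxygen. C3 bears one hydrogen. C2 bears a furan ring, joined through the furan carbon next to the furan oxygen. That furan ring is drawn the same on both sides of the arrow, and none of its bonds stands among those that change.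

Which bond breaks? C9-C8 breaks, the bond between the carbonyl carbon and the carbon with the two methyl groups. It is the one bond of the step that is lost outright. No pair of atoms that stands apart in the reactant is bonded in the product, and no new bond forms.

What becomes of the other bonds of the ring? Each of the three stays in place and changes its order. C2-C8 rises to a double bond. C3-C2 drops to a single bond. C9-C3 rises to a double bond.

What stands at the other end of the path? The product is `C[C:8](C)=[C:2]([CH:3]=[C:9]=O)c1ccco1`, an open chain of the same four carbon atoms. C9 now has two double bonds, one to its oxygen and one to C3. C3 still bears its hydrogen and is joined by a single bond to C2. C2 still bears the furan ring and has a double bond to C8, and C8 still bears its two methyl groups.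

Counted from the minimum at the reactant end of the path, the energies are electronic, at B3LYP-D3(BJ)/def2-SVP in the gas phase; how far a bond has come is measured by the share made of its change in Wiberg bond order from end to end of the path. This step's barrier is 28.2 kcal/mol and its reaction energy +3.3 kcal/mol. At the saddle point C9-C8 measures 2.13 Å (bond order 0.39). The 632 steps of its class, computed alike, have a median of 59% for how far the breaking bond has come at the saddle point, and eight of ten lie between 56% and 63%; here it is 59%: this step lies inside that span. Halved at the median of their reaction energies, -1.5 kcal/mol, these steps show a median of 58% at the saddle points of the half with the lower reaction energies and of 60% in the other half: in this class the bonds have come less far at the saddle points of the steps with the lower reaction energies; this step is of the half with the higher reaction energies. Three classes, computed alike and ordered by their median reaction energies, each with that median and, behind it, the median of how far the bonds have come at its saddle points: a 1,3-dipolar cycloaddition of an azomethine ylide to an alkyne, 123 steps: -67.2 kcal/mol, 21%; a [2+2] cycloaddition of two ketenes to a cyclobutane-1,3-dione, 68 steps: -27.8 kcal/mol, 39%; this step's class, 632 steps: -1.5 kcal/mol, 59%. Within 4 points of the median of this step's class: there lie eight of ten or more of its steps, and so much a next step of the class has to allow for; less far the lower that next step's reaction energy.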